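The ring carbons are labelled in `CC(C)C[C:1]1=[C:9](C)[CH2:11][CH:6]=[CH:3][CH2:5]1>>CC(C)C[c:1]1[c:9](C)[cH:11][cH:6][cH:3][cH:5]1.[H][H]`, and hydrogens are named for the carbons they start on: H5-H11 forms, while C5-H5 and C11-H11 break.

The step drawn here, read from left to right, is a loss of dihydrogen from a cyclohexa-1,4-diene to an arene.

The reactant has a six-membered carbon ring with two drawn double bonds, C1-C9 and C6-C3, and two methylene carbons, C5 and C11. C5 is bonded to C1 and C3, and C11 is bonded to C9 and C6, so two ring carbons separate C5 from C11 along either side of the ring. H5 is one of the two hydrogens on C5, and H11 is one of the two on C11. C1 carries an isobutyl group and C9 a methyl group, which places these substituents on neighbouring ring carbons, each next to one methylene carbon. C5-C1, C5-C3, C9-C11 and C11-C6 gain double-bond character. In the arene, these four bonds and C1-C9 and C6-C3 are all drawn as ring bonds of one kind, and C5 and C11 each carry one hydrogen. The second product is dihydrogen, made up of H5 and H11.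

One level serves throughout, B3LYP-D3(BJ)/def2-SVP, and the energies are electronic; every barrier is taken from the reactant at its lowest located minimum; the structures are the gas-phase ones throughout, and a solvent model is laid on them in single-point calculations. For this step a barrier of 45.3 kcal/mol in the gas phase stands beside one of 44.9 kcal/mol in a conductor-like polarizable continuum model of acetonitrile: a change of -0.4 kcal/mol. Looking at all 117 counted steps of this class, the barrier shifts by a median of -0.3 kcal/mol, in eight of ten steps by -0.5 kcal/mol to -0.1 kcal/mol; this step belongs to those counted and lies within that span. As for a further step of this class, the barrier in the conductor-like model of acetonitrile is estimated as the one in the gas phase less 0.3 kcal/mol, plus or minus 0.2 kcal/mol, the span's greatest distance from the median; no error of a continuum model is in that margin, only the spread of the shift; the margin of this class is larger than half of its median shift (0.2 kcal/mol against 0.3 kcal/mol): in eight of ten counted steps the barrier shifts the same way, by -0.5 kcal/mol at one end and -0.1 kcal/mol at the other. Carried out on this step, the rule gives 45.3 kcal/mol less 0.3 kcal/mol, that is 45.0 kcal/mol, and the calculation in the conductor-like model of acetonitrile has 44.9 kcal/mol, and that leaves 0.1 kcal/mol, inside the margin; with nothing taken off the gap would be 0.4 kcal/mol.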